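The trifluoromethyl member: `CC(=O)[C:10]([C:8](C)=[O:6])=[C:4]=[O:5].FC(F)(F)[CH:9]=[O:1]>>CC(=O)[C:10]1=[C:8](C)[O:6][C@H:9](C(F)(F)F)[O:1][C:4]1=[O:5]`

The hydrogen member: `CC(=O)[C:10]([C:8](C)=[O:6])=[C:4]=[O:5].[CH2:9]=[O:1]>>CC(=O)[C:10]1=[C:8](C)[O:6][CH2:9][O:1][C:4]1=[O:5]`

Taken from left to right as drawn, each of the two reactions is a [4+2] cycloaddition of an alpha-oxoketene with a carbonyl compound to a 1,3-dioxin-4-one.

What both share: the alpha-oxoketene `CC(=O)[C:10]([C:8](C)=[O:6])=[C:4]=[O:5]` on the left-hand side. C10 in it is double-bonded to the ketene carbon C4, which bears O5, and singly bonded to C8, the carbon of an acetyl group with its oxygen O6; C10 also carries a second acetyl group. The partner on the left is a carbonyl compound with the double bond C9-O1: `FC(F)(F)[CH:9]=[O:1]` in the trifluoromethyl member, `[CH2:9]=[O:1]` in the hydrogen member. The right-hand side of each is one molecule, with a six-membered ring running C10, C8, O6, C9, O1, C4: `CC(=O)[C:10]1=[C:8](C)[O:6][C@H:9](C(F)(F)F)[O:1][C:4]1=[O:5]` for the trifluoromethyl member, `CC(=O)[C:10]1=[C:8](C)[O:6][CH2:9][O:1][C:4]1=[O:5]` for the hydrogen member. The bond changes are the same in both members. O6-C9 forms, and C4-O1 forms. O6-C8 drops to a single bond, C10-C4 drops to a single bond, and C9-O1 drops to a single bond. C8-C10 rises to a double bond, inside the ring. The one group that is changed sits on C9: a trifluoromethyl group in the trifluoromethyl member, a hydrogen in the hydrogen member, beside the hydrogen that C9 has in both. On either side the group is bonded directly to C9, an atom whose bonds change: on the left C9 is the carbonyl carbon, on the right the ring carbon between O6 and O1.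

The structures of reactants and products were optimised once, at B3LYP-D3(BJ)/def2-SVP, and both levels use them; what is compared throughout is the electronic reaction energy in the gas phase; lower means further towards the negative; at 1.0 kcal/mol or less apart, two reaction energies are too close to call; right-hand side less left-hand side, taken between the separate, relaxed molecules of the two sides: that is either member's reaction energy.

At B3LYP-D3(BJ)/def2-SVP the trifluoromethyl member shows a reaction energy of -34.4 kcal/mol, the hydrogen member one of -35.9 kcal/mol, so that the hydrogen member lies 1.5 kcal/mol lower.

The reaction energies at B3LYP-D3(BJ)/def2-TZVP are -24.7 kcal/mol (the trifluoromethyl member) and -28.1 kcal/mol (the hydrogen member); the hydrogen member's reaction energy is the lower of the two, by 3.4 kcal/mol.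

On paper, the hydrogen member's reaction forwards and the trifluoromethyl member's backwards add up to an exchange, whose energy is the hydrogen member's reaction energy less the trifluoromethyl member's.

The step from B3LYP-D3(BJ)/def2-SVP to B3LYP-D3(BJ)/def2-TZVP changes the reaction energy of the trifluoromethyl member by +9.7 kcal/mol and that of the hydrogen member by +7.8 kcal/mol: the difference goes from -1.5 kcal/mol to -3.4 kcal/mol, a change of 1.9 kcal/mol.

The count for this class covers 828 pairs built from 470 reactions: by size, reaction energies shift by 7.5 kcal/mol in the median and differences change by 0.5 kcal/mol; eight in ten differences change by no more than 1.0 kcal/mol; ranking is possible at B3LYP-D3(BJ)/def2-SVP for 555 pairs: at B3LYP-D3(BJ)/def2-TZVP the ranking comes out the same in 506, opposite in none, too close to call in 49; the pairs counted for the class include this pair.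

In the case of one more pair from this class, the difference at B3LYP-D3(BJ)/def2-SVP serves as the estimate at B3LYP-D3(BJ)/def2-TZVP, to within 1.0 kcal/mol eight times out of ten; in 506 of the 555 ranked pairs the lower member stays the same; single reaction energies are shifted at least twice as much, 7.5 kcal/mol against 0.5 kcal/mol in the median; whether either level is right in itself, these counts do not say.

This pair: a change of 1.9 kcal/mol in the difference, outside the 1.0 kcal/mol that covers eight pairs in ten; the ranking is the same both times: the hydrogen member lies lower at B3LYP-D3(BJ)/def2-SVP and at B3LYP-D3(BJ)/def2-TZVP.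

How often such an estimate holds was counted on some computed cases of the class; for further cases it may hold less often.

B3LYP-D3(BJ)/def2-TZVP puts the reaction energies too high: on the same geometries ωB97M-V/def2-TZVP gives -31.0 kcal/mol for the trifluoromethyl member and -33.7 kcal/mol for the hydrogen member.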